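Reactant end of the path, no bond changed yet: an open chain of six carbons, with a ketene at one end and a phenoxy group at the other, and the whole step as drawn is `O=[C:4]=[CH:3]/[CH:7]=[CH:9]\[CH:2]=[CH:5]/Oc1ccccc1>>O=[C:4]1[CH:3]=[CH:7][CH:9]=[CH:2][C@@H:5]1Oc1ccccc1`.

As drawn, from left to right, this step is a six-electron ring closure of a dienylketene to a cyclohexa-2,4-dienone.

Walk along the chain from the ketene end. C4 is the central ketene carbon: it carries the oxygen by a double bond, has a second double bond to C3, and bears no hydrogen. C3 holds one hydrogen and is joined by a single bond to C7. C7 and C9 are doubly bonded, each with one hydrogen. C9 is singly bonded to C2, which has one hydrogen and a double bond to C5. C5, the far end of the chain, bears one hydrogen and the phenoxy group, attached through its oxygen. So the two atoms that have to meet are the ketene carbon C4 and the phenoxy-bearing C5, and each of the four carbons between them carries one hydrogen and nothing else.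

The new bond is C4-C5, and it closes a six-membered ring of C4, C3, C7, C9, C2 and C5. That is the one bond that forms, and none breaks as drawn. The other five changes are changes of order, and the drawn structures show each of them. C3-C7 rises to a double bond, and C9-C2 rises to a double bond. C4-C3 drops to a single bond, C7-C9 drops to a single bond, and C2-C5 drops to a single bond.

Now the product side. C4 is a carbonyl carbon in the ring, its double bond to oxygen unchanged, with C3 and C5 as ring neighbours. C5 is a saturated ring carbon with four different neighbours: C4, C2, the phenoxy oxygen and its hydrogen. The product is drawn with C5 as a stereocentre of one configuration. Both carbons of the new bond carry an oxygen: C4 the carbonyl oxygen, C5 the phenoxy oxygen. Nothing changes in the phenyl ring, nor in the link from C5 to the phenoxy oxygen.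

Energies are electronic, at B3LYP-D3(BJ)/def2-SVP in the gas phase, counted from the minimum at the reactant end of the path; how far a bond has come means the share made of its change in Wiberg bond order between the path's two ends.

18.0 kcal/mol up to the saddle point, -19.0 kcal/mol from end to end of the path.

At the saddle point C4-C5 measures 2.12 Å (bond order 0.36).

The 138 steps of its class, computed alike, have a median of 27% for how far the forming bond has come at the saddle point, and eight of ten lie between 25% and 29%; here it is 38%: this step lies over the upper end of that span.

Of these steps the half with a reaction energy of -29.2 kcal/mol or under has its saddle points at a median of 25%, the other half at 28%: in this class the bonds have come less far at the saddle points of the more downhill steps; this step is of the less downhill half.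

Beside two other classes computed alike, from the most downhill on, each with its median reaction energy and the median of how far the bonds have come at its saddle points: a gas-phase insertion of a singlet carbene into the O-H bond of a single alcohol molecule, 81 steps: -64.2 kcal/mol, 48%; this step's class, 138 steps: -29.2 kcal/mol, 27%; a 1,3-dipolar cycloaddition of a nitrone to a carbonyl group, 31 steps: -6.6 kcal/mol, 47%.

Eight of ten or more of the steps of this step's class keep within 2 points of its median; allow for as much on a next step of the class; less far the more downhill that next step is.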